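The ring of atoms in which the bonds change, in the reaction `COc1ccc([C:3]#[N+:4][N-:9]C)cc1.OC[C:7]#[CH:1]>>COc1ccc(-[c:3]2[n:4][n:9](C)[cH:1][c:7]2CO)cc1`, has five members: C3, N4 and N9 from one molecule, C7 and C1 from the other. In the molecule that supplies three of them, C3 is joined to N4 by a triple bond, and N4 is joined to N9 by a single bond. N4 carries a formal positive charge and N9 a formal negative charge. N9 bears a methyl group. C3 bears a benzene ring, and that ring carries a methoxy group at the position opposite C3. The other molecule is a small alcohol with a triple bond at its end. C1 is the terminal carbon of that triple bond and bears one hydrogen. C7 is the inner carbon and bears a methylene group that carries the hydroxyl group. In the reaction, the two ends of the chain attach to the two carbons of the triple bond: the new bond C3-C7 forms, and the new bond N9-C1 closes the ring. Neither triple bond remains in the product, and neither formal charge. The product has a new ring of five atoms with its two nitrogens adjacent, in which C3 bears the methoxyphenyl group, C7 the hydroxymethyl group, C1 its hydrogen, N9 its methyl group, and N4 no group.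

A card (a summary in numbers, counted over reactions of one class) of this reaction's class rests on 31 reactions that we have computed ourselves; each is, as drawn, a 1,3-dipolar cycloaddition of a nitrile imine to an alkyne; without exception they pair a nitrile imine with a terminal alkyne; where a reaction has more than one path, the card counts the one that bonds the substituted carbon of the alkyne to the carbon end of the dipole. The setting: electronic energy, ωB97M-V/def2-TZVP//B3LYP-D3(BJ)/def2-SVP, the gas phase; a barrier is measured from the complex of the two partners. With 12.0 kcal/mol as their median, eight of ten of the card's barriers fall between 9.3 kcal/mol and 14.0 kcal/mol. As an estimate for a member left out, the median of the others has a mean absolute error of 1.7 kcal/mol; for 65% of the members it lies within two kcal/mol. The estimate for this reaction is 12.0 kcal/mol: the median of the members beside it. The barrier that the calculation finds for this reaction is 9.3 kcal/mol. That lies at the lower edge of the span of the card's middle eight tenths, within 0.1 kcal/mol of that end. The estimate came out 2.7 kcal/mol too high, a miss larger than the card's mean error of 1.7 kcal/mol. At the saddle point, in eight of ten of the card's reactions C3-C7 measures between 2.32 Å and 2.47 Å; the card's estimate is 2.37 Å, the calculated length 2.42 Å; in eight of ten of the card's reactions N9-C1 measures between 2.27 Å and 2.48 Å; the card's estimate is 2.39 Å, the calculated length 2.33 Å.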